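`N#[C:9][CH:4]1[CH2:7][CH:1]1N`

Look first at the three-membered ring and at what hangs on it. C1 carries the amino group, C4 carries the cyano group through its carbon C9, and C7 is a bare methylene joined to both. Here is the step as drawn: `N#[C:9][CH:4]1[CH2:7][CH:1]1N>>N#[C:9][CH2:7]/[CH:4]=[CH:1]/N`. Now compare the two sides. C1-C7 breaks, C4-C9 breaks, C7-C9 forms and C1-C4 rises to a double bond, so the ring is gone and the cyano group has moved from C4 to C7.

What would you say from the structures alone? One would expect the amino group on C1 to push electrons into C1-C7, so that this bond should stretch first. The forecaster reasoned that C7 would then reach for the cyano carbon C9, and that C4-C9 would let go as C7-C9 formed. The cyano transfer was thought to come clearly later than the ring opening. The forecaster concluded that the path would run in two stages through its single saddle point. The forecaster judged that this saddle point would sit near the middle of the path, with a geometry like neither end. The forecaster reasoned that breaking the ring bond and moving the cyano group onto an unactivated C7 would each cost energy.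

Now for the calculation. What follows is electronic energy at B3LYP-D3(BJ)/def2-SVP in the gas phase wherever nothing else is named, with each barrier counted from the minimum at the reactant end of the path. The bond orders are of Wiberg's kind, in the IAO basis. Take C7 and C9 as the atoms to watch on the climb. At 26% of the stretch of the path in which the bonds change the electronic energy at B3LYP-D3(BJ)/def2-SVP in the gas phase is 52.0 kcal/mol above the minimum at the reactant end of the path, with C7-C9 at 2.09 Å (bond order 0.09), C1-C7 at 2.09 Å (0.69), C4-C9 at 1.43 Å (1.04).

Where does the transition state lie? The transition state comes at 58% of the stretch of the path in which the bonds change. Now look at C1-C7 and C4-C9 there. At 58% of the stretch of the path in which the bonds change the electronic energy at B3LYP-D3(BJ)/def2-SVP in the gas phase is 89.2 kcal/mol above the minimum at the reactant end of the path, with C7-C9 at 1.65 Å (bond order 0.66), C1-C7 at 2.25 Å (0.29), C4-C9 at 1.49 Å (0.88). The blind forecast that the transition state would be central holds: judged by how far the bond changes have come at the transition state, 50% on average (under 40% early, over 60% late), the transition state is central; the per cent of the stretch says where it lies on the way, which is another measure.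

How high is that saddle point? The calculation gives a barrier in electronic energy above the minimum at the reactant end of the path at ωB97M-V/def2-TZVP//B3LYP-D3(BJ)/def2-SVP in the gas phase that comes to 92.4 kcal/mol, and beside it a barrier in electronic energy above the minimum at the reactant end of the path at B3LYP-D3(BJ)/def2-SVP in the gas phase that comes to 89.2 kcal/mol. The blind forecast of 45.0 kcal/mol for the barrier in electronic energy above the minimum at the reactant end of the path at B3LYP-D3(BJ)/def2-SVP in the gas phase was 44.2 kcal/mol too low.

Do the bonds change together or one after the other? The blind forecast that C1-C7 would change before C4-C9 along the path holds: along the path C4-C9 lags behind C1-C7. You can see this in the two breaking bonds: C1-C7 reaches half of its change at 45% of the stretch of the path in which the bonds change, and C4-C9 reaches half of its change at 77% of that stretch. As for the overall form of the path, the blind forecast that the path would run in two stages does not hold: along the path the bonds change in one stage.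

The point at 58% of the stretch of the path in which the bonds change is not the path's end: its energy stands 101.7 kcal/mol above the minimum at the product end of the path. The whole step carries a -12.5 kcal/mol reaction energy in electronic energy between the minima at the two ends of the path at B3LYP-D3(BJ)/def2-SVP in the gas phase.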